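`C[C@@:8]12C[C@@H](C(F)(F)C(F)(F)F)[C@@H:7]([N:6]=[N:1]1)[N:3]=[N:5]2>>C[C:8]1=[N:1][N:6]=[CH:7][C@H](C(F)(F)C(F)(F)F)C1.[N:3]#[N:5]`

`C[C@@:8]12CC[C@@H:7]([N:6]=[N:1]1)[N:3]=[N:5]2>>C[C:8]1=[N:1][N:6]=[CH:7]CC1.[N:3]#[N:5]`

The pair shown is made of two reactions of a single class: each time, from left to right as drawn, a retro-Diels-Alder loss of dinitrogen from the bridged adduct of an azine and an alkene or allene.

The single change between the two structures is one substituent: on one ring carbon the pentafluoroethyl member carries a pentafluoroethyl group, and the hydrogen member carries a hydrogen atom there. The left-hand side of each reaction is one bridged molecule, with three bridges of two atoms each between two bridgehead carbons. C7 and C8 are those bridgeheads; N1 and N6 make up one bridge, N3 and N5 a second, and two carbons the third, a methylene and the carbon with the changed group. The right-hand side of each reaction holds two molecules, a six-membered ring and dinitrogen. The ring keeps C8, N1, N6, C7 and the two carbons of the third bridge, and the dinitrogen is made of N3 and N5. In both members the same bonds change. C8-N5 breaks and N3-C7 breaks. N5-N3 rises to a triple bond. C8-N1 rises to a double bond, and C7-N6 rises to a double bond. N6-N1 drops to a single bond. The changed group is on the carbon of the third bridge bonded to C7, which puts it next to an atom whose bonds change, on the left-hand side and on the right-hand side alike. The methylene stands between that carbon and C8 on both sides.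

Which member has the lower, that is the more negative, reaction energy is said only for differences above 1.0 kcal/mol; the four reaction energies are computed at B3LYP-D3(BJ)/def2-SVP for the gas phase; either member's reaction energy is a difference between the separate, relaxed molecules of the two sides: right-hand side less left-hand side; reactants and products keep the structures optimised at B3LYP-D3(BJ)/def2-SVP, where their harmonic frequencies are computed as well; in the free energies the temperature is 298.15 K and each molecule is an ideal gas at 1 atm; both reactions split one molecule into two; the entropy gained with the new free motion enters only the free energy, with a minus sign.

Taken in electronic energy, the reaction energy is -33.7 kcal/mol in the pentafluoroethyl member's case and -32.3 kcal/mol in the hydrogen member's; the two differ by 1.4 kcal/mol, with the pentafluoroethyl member the lower.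

In free energy the reaction energy of the pentafluoroethyl member is -49.1 kcal/mol and that of the hydrogen member -47.5 kcal/mol; the difference comes to 1.6 kcal/mol, and the lower value belongs to the pentafluoroethyl member.

Subtracting the pentafluoroethyl member's reaction energy from the hydrogen member's gives the energy of a formal exchange: the hydrogen member's reaction forwards, the pentafluoroethyl member's backwards.

As the kind of energy changes, the pentafluoroethyl member's reaction energy shifts by -15.4 kcal/mol, the hydrogen member's by -15.2 kcal/mol: the difference goes from +1.4 kcal/mol to +1.6 kcal/mol, a change of 0.2 kcal/mol.

For 416 counted pairs from 385 reactions of the class, by size, reaction energies shift by 15.3 kcal/mol in the median and differences change by 0.2 kcal/mol; eight in ten differences change by no more than 0.4 kcal/mol; a lower member is named in electronic energy in 191 pairs; in free energy that member stays lower in 174, gives way in none, and the call is too close in 17; the pairs counted for the class include this pair.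

For one more pair from the class, take the difference in free energy to be its value in electronic energy: within 0.4 kcal/mol of that value eight times out of ten; the ranking is kept in 174 of 191 ranked pairs; one reaction energy alone shifts by 15.3 kcal/mol in the median, at least double the 0.2 kcal/mol of a difference; what is measured is the change of the kind of energy, not the error of the harmonic treatment.

For this pair the rule is off by 0.2 kcal/mol, a miss within the 0.4 kcal/mol that covers eight pairs in ten; in electronic energy as in free energy, the lower reaction energy belongs to the pentafluoroethyl member.

How often such an estimate holds was counted on some computed cases of the class; for further cases it may hold less often.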